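Let us read what sits around the reacting atoms in `[O:9]=[CH:1][NH:8][CH:5]1[CH2:4][CH2:6]1`. A formyl carbon C1 carries the oxygen O9 by a double bond and the nitrogen N8 by a single bond. N8 bears one hydrogen and is attached to C5, one corner of a three-membered carbon ring whose other corners are the methylene groups C4 and C6. The product is `[H]/[N:8]=[CH:1]\[O:9][CH2:6][CH:5]=[CH2:4]`. Setting the two drawings side by side, O9-C6 forms, C4-C6 breaks and N8-C5 breaks. C5-C4 rises to a double bond, C1-N8 rises to a double bond, and O9-C1 drops to a single bond. The six atoms O9, C1, N8, C5, C4 and C6 make up the ring of reacting atoms.

What would one expect from the drawings alone? The forecaster reasoned that the bent ring bond should be the cheapest thing to stretch, helped by the departing nitrogen. It thought that the amide oxygen would be a weak nucleophile, so the new bond to carbon should be less advanced than the ring bond. The forecaster argued that giving up the amide conjugation would raise the barrier, while it expected the opening of the small ring to work against that.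

Bond orders (Wiberg, IAO basis) and IAO charges are ours, at B3LYP-D3(BJ)/def2-SVP on the geometries of the data set of Grambow, Pattanaik and Green, as is any energy named at that level. The saddle point and the energies at B97-D3/def2-mSVP are that set's own: enthalpies in the gas phase, each side as the set optimised it. The set checked that the motion of the imaginary mode fits the bonds that change, and it reports no path followed down from the saddle point.

How long are the three forming and breaking bonds at the saddle point? The calculation gives 2.14 Å for O9-C6 and 2.12 Å for C4-C6 and 1.99 Å for N8-C5 at the transition state. On the new bond to oxygen: the forecast of 2.10 Å for O9-C6 was 0.04 Å too short, which counts as a hit. On the ring bond: the forecast of 2.05 Å for C4-C6 was 0.07 Å too short, which counts as a hit.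

How far has each come in bond order? For the ring bond, C4-C6 has made 55% of its change in bond order, and for the bond to oxygen, O9-C6 has made 30% of its change in bond order. On these two bonds: the blind forecast that C4-C6 would be further along than O9-C6 at the transition state holds: C4-C6 is further along than O9-C6 at the transition state. For the bond to nitrogen, N8-C5 has made 57% of its change in bond order at the transition state. Across the three, the three forming and breaking bonds have made 47% of their change in bond order on average, and the saddle point is central.

Where does the charge sit when N8 lets go of C5? The calculation gives a charge of -0.33 e on N8 in the reactant, set against a charge of -0.50 e on N8 at the transition state.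

Now, how high is the climb? The calculation gives a 72.2 kcal/mol barrier above the reactant. On that height: the blind forecast of 44.0 kcal/mol for the barrier was 28.2 kcal/mol too low. Between the two sides the calculation gives a reaction energy of 13.0 kcal/mol. For the way back we have a 59.2 kcal/mol reverse barrier above the product.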